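`COC(=O)[C:11]1=[CH:4][C@H:5]2[C:1](=O)[O:10][C@@H:6]1[C:9](c1ccco1)=[CH:3]2`

C5-C1 and C6-O10 have to break, and no link between atoms that were apart has to be made: `COC(=O)[C:11]1=[CH:4][C@H:5]2[C:1](=O)[O:10][C@@H:6]1[C:9](c1ccco1)=[CH:3]2>>COC(=O)[c:11]1[cH:4][cH:5][cH:3][c:9](-c2ccco2)[cH:6]1.O=[C:1]=[O:10]`. The step drawn here, read from left to right, is a retro-Diels-Alder loss of carbon dioxide from the bicyclic adduct of a 2-pyrone and an alkyne. The reactant, for my own reference: a bicyclic lactone with two bridgehead carbons, C5 and C6, each carrying one hydrogen. Three two-atom bridges join them. One bridge is C4 and C11, joined by a double bond: C4 has a hydrogen and sits on C5, while C11 has the methyl ester and sits on C6. Another is C3 and C9, also joined by a double bond: C3 has a hydrogen and sits on C5, while C9 has the furyl group and sits on C6. The remaining bridge is the lactone: C1, a carbonyl carbon attached to C5, and O10, the ring oxygen attached to C6. C5, C4, C11, C6, C9 and C3 make up a six-membered carbon ring, and the lactone bridge spans it. Breaking C5-C1 and C6-O10 takes that bridge off as a separate molecule, and C1-O10 rises to a double bond, giving carbon dioxide. In the carbon ring, C5-C4, C5-C3, C11-C6 and C6-C9 gain double-bond character, and C4-C11 and C3-C9 give some of theirs up. New in the other product is a benzene ring on those six carbons: C5 and C6 now bear one hydrogen each as their sole substituent, and the ester on C11 and the furyl group on C9 stand meta across C6. One level throughout, B3LYP-D3(BJ)/def2-SVP, gas phase, geometries and harmonic frequencies included; in this class one molecule passes through the saddle point; each barrier is taken from the reactant at its lowest located minimum. At absolute zero the vibrations still hold energy, the zero-point energy; its change up to the saddle point corrects the electronic barrier. This step's barrier is 15.8 kcal/mol in electronic energy and 14.0 kcal/mol with zero-point energy: a correction of -1.8 kcal/mol. -1.7 kcal/mol is the median correction over 356 of the class's steps, and -1.9 kcal/mol to -1.5 kcal/mol holds four in five of them; the step told here lies inside that range. With only the electronic barrier of a further step in hand: take off 1.7 kcal/mol, keep 0.2 kcal/mol as margin; at least four of five counted steps lay inside. Here: 14.1 kcal/mol with the median correction, 14.0 kcal/mol by the calculation: 0.1 kcal/mol apart, inside the margin.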